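`[N-:8]=[N+:9]=[O:5].CC(C)(C)[CH:7]=[CH2:1]>>CC(C)(C)[C@H:7]1[O:5][N:9]=[N:8][CH2:1]1`

`[N-:8]=[N+:9]=[O:5].CC(C)O[CH:7]=[CH2:1]>>CC(C)O[C@@H:7]1[O:5][N:9]=[N:8][CH2:1]1`

As drawn, from left to right, either reaction is a 1,3-dipolar cycloaddition of nitrous oxide to an alkene.

The single change between the two structures is the group on C7: the tert-butyl member carries a tert-butyl group, attached through its quaternary carbon, and the isopropoxy member carries an isopropoxy group, attached through its oxygen. This group stands directly on a reacting atom, as C7 receives one of the new bonds. Nitrous oxide is the same molecule in both reactions, a chain of three atoms with N9 in the middle, a positive formal charge on N9 and a negative one on N8. The other partner is a monosubstituted alkene with a methylene end at C1. Two bonds form, O5-C7 and N8-C1. The C7-C1 double bond drops to a single bond, and so does the O5-N9 double bond. Each product is a neutral five-membered ring of C7, O5, N9, N8 and C1, with a double bond between the two nitrogens and the varied group on C7.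

At 1.0 kcal/mol or less a gap counts as too close to call; for either member a barrier is the height above the separated molecules; each structure is the one optimised at B3LYP-D3(BJ)/def2-SVP, whatever the level of its energy; the numbers compared are electronic energies in the gas phase.

For the tert-butyl member the barrier at B3LYP-D3(BJ)/def2-SVP is 21.6 kcal/mol, for the isopropoxy member it is 20.2 kcal/mol: the isopropoxy member has the lower barrier, by 1.4 kcal/mol.

The barriers at B3LYP-D3(BJ)/def2-TZVP are 24.9 kcal/mol for the tert-butyl member and 22.8 kcal/mol for the isopropoxy member; the isopropoxy member's is the lower by 2.1 kcal/mol.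

The tert-butyl member's barrier moves by +3.3 kcal/mol from B3LYP-D3(BJ)/def2-SVP to B3LYP-D3(BJ)/def2-TZVP, the isopropoxy member's by +2.6 kcal/mol: the gap (the isopropoxy member's barrier less the tert-butyl member's) goes from -1.4 kcal/mol to -2.1 kcal/mol and so moves by 0.7 kcal/mol.

Among 245 counted pairs that 216 reactions of the class form, a gap moves by 0.2 kcal/mol in the median where a barrier moves by 3.3 kcal/mol (sizes alone), and by 0.5 kcal/mol or less in eight pairs of ten; the order that is called at B3LYP-D3(BJ)/def2-SVP, in 136 pairs, stands at B3LYP-D3(BJ)/def2-TZVP in 124, is turned round in none and is too close to call in 12; the class's count takes in this pair too.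

When a further pair of the class is taken up, what the gap is at B3LYP-D3(BJ)/def2-SVP serves as the estimate at B3LYP-D3(BJ)/def2-TZVP, and eight of ten stay within 0.5 kcal/mol of that; against a gap's 0.2 kcal/mol, a barrier's own median move is 3.3 kcal/mol: twice as much or more; none of these numbers says how accurate either level is.

Worked on this pair: a move of 0.7 kcal/mol, beyond the allowance of 0.5 kcal/mol; the order of the two holds, with the isopropoxy member the lower at B3LYP-D3(BJ)/def2-SVP as at B3LYP-D3(BJ)/def2-TZVP.

How often such an estimate holds was counted on some computed cases of the class; for further cases it may hold less often.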